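In `CC[N+:9]([BH-:5](C)C)=[C:6](C)C>>CC[N:9]([B:5](C)C)[CH:6](C)C`, the bond H5-C6 has to be made and the bond B5-H5 has to be broken. The step drawn here, read from left to right, is a hydride shift from boron to carbon in the Lewis adduct of a borane and an imine. The step starts from the Lewis adduct of the borane and the imine, and the B-N bond stays; the saddle point and the path are computed here for that adduct alone, in the gas phase.

What stands at the reacting atoms of the reactant? B5 bears H5, two methyl groups and N9, and it has the formal negative charge. N9 bears an ethyl group and the formal positive charge, and a double bond joins it to C6. C6 bears two methyl groups and no hydrogen.

Where do the two ends of the new bond stand? B5 and C6 are both bonded to N9: H5 sits on one neighbour of N9, and the new bond closes on the other.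

What is new in the product? C6 now bears the former H5, and C6-N9 drops to a single bond. B5 now has three substituents, and neither B5 nor N9 has a formal charge.

B3LYP-D3(BJ)/def2-SVP, gas phase, for energies, geometries and harmonic frequencies alike; in this class one molecule passes through the saddle point, and both barriers count from the reactant at its lowest located minimum. No vibration is ever at rest; what all of them keep at absolute zero is the zero-point energy, and its change enters the barrier. In electronic energy the barrier is 25.6 kcal/mol, with zero-point energy 23.9 kcal/mol: this step's correction comes to -1.7 kcal/mol. The class is counted over 108 steps: their median correction is -1.4 kcal/mol, and four in five of them fall between -1.7 kcal/mol and -0.9 kcal/mol; the step told here lies at the lower end of that range. Once 1.4 kcal/mol was taken off, the electronic barrier came within the margin, 0.5 kcal/mol, of the barrier with zero-point energy in at least four of five counted steps; estimate a further step likewise. On this step the rule predicts 24.2 kcal/mol, the calculation finds 23.9 kcal/mol, 0.3 kcal/mol away, inside the margin.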